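All four paths start from the same two molecules, the dipole `C1CC[CH:1]=[N+:5]([O-:7])C1` and the imine `C[N:6]=[CH2:8]`. In the dipole, C1 carries one hydrogen and is double-bonded to N5; N5 bears a formal positive charge, O7 bears a formal negative charge, and C1 and N5 belong to a ring of six atoms. In the imine, the methylene carbon C8 is double-bonded to N6, and N6 bears the methyl group. Whatever the path, C1 and O7 are the two atoms of the dipole that take up new bonds, C8 and N6 are the two atoms of the imine that supply them, and a new ring of five atoms closes onto the existing ring. In the drawn products, C1-N5 drops to a single bond, and C8-N6 drops to a single bond as well.

The paths part over which imine atom joins which end of the dipole. On the exo carbon to dipole carbon path, C1-C8 forms and O7-N6 forms: `C1CC[CH:1]=[N+:5]([O-:7])C1.C[N:6]=[CH2:8]>>C[N:6]1[O:7][N:5]2CCCC[C@@H:1]2[CH2:8]1`. For the endo carbon to dipole carbon path and for the exo carbon to dipole carbon path alike: this way round is one of two ways in which these two partners could add; calculation alone does not settle which way such partners take in an experiment. On the exo carbon to dipole oxygen path the imine adds the other way round, and C1-N6 forms and O7-C8 forms: `C1CC[CH:1]=[N+:5]([O-:7])C1.C[N:6]=[CH2:8]>>C[N:6]1[C@H:1]2CCCC[N:5]2[O:7][CH2:8]1`. Each way round comes in two shapes: in the exo shape the methyl group on N6 points away from N5, and in the endo shape it points to the side of N5. The two dipole carbon paths end in `C[N:6]1[CH2:8][C@H:1]2CCCC[N:5]2[O:7]1` and `C[N:6]1[CH2:8][C@@H:1]2CCCC[N:5]2[O:7]1`, drawn with opposite configurations at C1, and both products have O7 between N5 and N6. The two dipole oxygen paths end in `C[N:6]1[CH2:8][O:7][N:5]2CCCC[C@H:1]12` and `C[N:6]1[CH2:8][O:7][N:5]2CCCC[C@@H:1]12`, again drawn with opposite configurations at C1, and here C1 is bonded to both N5 and N6, with C8 between O7 and N6. For each way round, the two drawn products are mirror images, and the hand drawn is arbitrary: each path gives both enantiomers.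

How far have the new bonds come at each transition state? How high is each barrier, and what goes with it? Bond orders are Wiberg bond orders in the IAO basis, at B3LYP-D3(BJ)/def2-SVP.

Start at the transition state of the exo carbon to dipole carbon path, where C1-C8 and O7-N6 are both forming. C1-C8 has covered 57% of the way to its product bond order at the transition state of the exo carbon to dipole carbon path, and O7-N6 has covered 38% of the way to its product bond order. At the transition state of the exo carbon to dipole carbon path, C1-C8 is further along than O7-N6, and the two forming bonds have made 47% of their change in bond order on average at the transition state of the exo carbon to dipole carbon path. The endo carbon to dipole carbon path makes the same two bonds in its other shape. C1-C8 has covered 59% of the way to its product bond order at the transition state of the endo carbon to dipole carbon path, and O7-N6 has covered 37% of the way to its product bond order. At the transition state of the endo carbon to dipole carbon path, C1-C8 is further along than O7-N6, and the two forming bonds have made 48% of their change in bond order on average at the transition state of the endo carbon to dipole carbon path.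

The two oxygen paths make C1-N6 and O7-C8 in their place, and their reacting atoms form a ring of five atoms at the transition state. C1-N6 has covered 41% of the way to its product bond order at the transition state of the exo carbon to dipole oxygen path, and O7-C8 has covered 46% of the way to its product bond order. O7-C8 and C1-N6 are about equally far along at the transition state of the exo carbon to dipole oxygen path, and the two forming bonds have made 44% of their change in bond order on average at the transition state of the exo carbon to dipole oxygen path. The endo shape of this way round comes next. C1-N6 has covered 44% of the way to its product bond order at the transition state of the endo carbon to dipole oxygen path, and O7-C8 has covered 40% of the way to its product bond order. For the pair as a whole, the two forming bonds have made 42% of their change in bond order on average.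

With the bonds followed, the next question is the height of each barrier. The level here is ωB97M-V/def2-TZVP//B3LYP-D3(BJ)/def2-SVP in the gas phase and the kind of energy electronic energy, save where another is named; a barrier is measured from the separated molecules. In rising order of the barrier in electronic energy above the separated molecules at ωB97M-V/def2-TZVP//B3LYP-D3(BJ)/def2-SVP in the gas phase: the endo carbon to dipole oxygen path, 7.6 kcal/mol, and the exo carbon to dipole oxygen path, 7.7 kcal/mol, about the same; the exo carbon to dipole carbon path, 17.9 kcal/mol; the endo carbon to dipole carbon path, 26.6 kcal/mol. For the two oxygen paths, the barrier in electronic energy above the separated molecules at ωB97M-V/def2-TZVP//B3LYP-D3(BJ)/def2-SVP in the gas phase of the endo carbon to dipole oxygen path and that of the exo carbon to dipole oxygen path lie 0.1 kcal/mol apart, which counts as about the same. The endo carbon to dipole oxygen path and the exo carbon to dipole oxygen path lie too close to name a winner. Set beside the endo carbon to dipole oxygen path, the barrier in electronic energy above the separated molecules at ωB97M-V/def2-TZVP//B3LYP-D3(BJ)/def2-SVP in the gas phase of the exo carbon to dipole carbon path lies 10.3 kcal/mol above that of the endo carbon to dipole oxygen path. Beside that same path, the barrier in electronic energy above the separated molecules at ωB97M-V/def2-TZVP//B3LYP-D3(BJ)/def2-SVP in the gas phase of the endo carbon to dipole carbon path lies 19.0 kcal/mol above that of the endo carbon to dipole oxygen path. Across the four paths the calculation finds a range of 19.0 kcal/mol between the lowest and the highest value of the barrier in electronic energy above the separated molecules at ωB97M-V/def2-TZVP//B3LYP-D3(BJ)/def2-SVP in the gas phase in the series.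

Where does each transition state stand on its path? The transition state is central in all four paths. How evenly do the two new bonds form in each of them? In rising order of the synchronicity at the transition state: the endo carbon to dipole carbon path, 0.77, and the exo carbon to dipole carbon path, 0.80, about the same; the exo carbon to dipole oxygen path, 0.94, and the endo carbon to dipole oxygen path, 0.95, about the same.

Now the reaction energies, from the four products drawn above. In rising order of the reaction energy in electronic energy between the separate, relaxed molecules of the two sides at ωB97M-V/def2-TZVP//B3LYP-D3(BJ)/def2-SVP in the gas phase: the exo carbon to dipole oxygen path, -28.9 kcal/mol; the endo carbon to dipole oxygen path, -25.4 kcal/mol; the endo carbon to dipole carbon path, -3.2 kcal/mol, and the exo carbon to dipole carbon path, -3.0 kcal/mol, about the same. For each way round, the gap between the mirror-image products can only come from the conformers computed. Does the reaction energy go along with the barrier here? Among the four paths, in every pair that differs in both, the lower barrier in electronic energy above the separated molecules at ωB97M-V/def2-TZVP//B3LYP-D3(BJ)/def2-SVP in the gas phase goes with the lower reaction energy between the separate, relaxed molecules of the two sides; in one further pair the barrier differs though the reaction energy does not.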